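Start with the ring of five reacting atoms at the saddle point, and read its members off the reaction as drawn: `C=CC[N+:9](=[CH2:2])[O-:3].CS[C:6]#[C:8]C>>C=CC[N:9]1[CH2:2][C:6](SC)=[C:8](C)[O:3]1`. As drawn, from left to right, this step is a 1,3-dipolar cycloaddition of a nitrone to an alkyne. Which atoms make up that ring? N9, C2 and O3 come from the nitrone, and C6 and C8 come from the alkyne.

Take the nitrone first, `C=CC[N+:9](=[CH2:2])[O-:3]`. N9 carries a formal positive charge and a double bond to C2, a methylene carbon with two hydrogens. O3 is joined to N9 by a single bond and carries the formal negative charge. The third group on N9 is an allyl group, and its carbon-carbon double bond is drawn unchanged on the product side.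

Now the alkyne, `CS[C:6]#[C:8]C`. C6 and C8 are joined by a triple bond. C6 bears a methylthio group, attached through sulfur, and C8 bears a methyl group.

Which end of the alkyne meets which end of the nitrone? C2-C6 forms, joining the methylene carbon to the carbon that bears sulfur. O3-C8 forms, joining the oxygen to the carbon that bears the methyl group. C2-N9 drops to a single bond, and C6-C8 drops to a double bond. N9-O3 is drawn as a single bond on both sides of the arrow.

What is new in the product, `C=CC[N:9]1[CH2:2][C:6](SC)=[C:8](C)[O:3]1`? It has a five-membered ring in which nitrogen and oxygen are neighbours and the two former alkyne carbons share a double bond. The formal charges are gone, and N9 is a neutral ring nitrogen with its allyl group.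

In this class two molecules meet at the saddle point; level, geometries and harmonic frequencies: B3LYP-D3(BJ)/def2-SVP; ideal gases, 298.15 K, 1 atm each; barriers count from the separated molecules. The Gibbs free energy of activation is the electronic barrier plus the changes in zero-point energy and thermal enthalpy, plus the entropy term, which is minus the temperature times the change in entropy. This reaction's barrier: 5.6 kcal/mol in electronic energy, 20.4 kcal/mol in free energy; the correction is +14.8 kcal/mol. Two molecules become one unit at the saddle point, so free motion turns into vibration: the entropy term alone comes to +14.0 kcal/mol. 201 reactions counted for the class: a median correction of +13.1 kcal/mol, four in five between +12.0 kcal/mol and +14.2 kcal/mol; here it lies over that range. What to try on a further reaction of the class: add 13.1 kcal/mol, allow a margin of 1.1 kcal/mol; at least four cases in five stayed inside that. This reaction's own sum, 18.7 kcal/mol, misses the computed 20.4 kcal/mol by 1.7 kcal/mol: outside the margin.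

How often such an estimate holds was counted on some computed cases of the class; for further cases it may hold less often.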